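`COC(=O)CN(C)[C:2](=O)[C@@H:7]1[CH2:5][CH2:8][C@H:3]([N:4](C(=O)c2cc(Cl)c(N)c(Cl)c2)C2CC2)[CH2:1][CH2:6]1`

Beside the moving atoms we find C2, a carbonyl carbon on C7, whose amide nitrogen carries a methyl group and a methoxycarbonylmethyl arm. We also find N4 on C3, an amide nitrogen that bears a cyclopropyl group and a benzoyl group, and the aryl ring of that benzoyl group holds a pair of chlorines flanking an amino group. Here is the whole molecule: `COC(=O)CN(C)[C:2](=O)[C@@H:7]1[CH2:5][CH2:8][C@H:3]([N:4](C(=O)c2cc(Cl)c(N)c(Cl)c2)C2CC2)[CH2:1][CH2:6]1`. OrbMol v2, a neural network potential, gave the structures and energies. We trace the atoms that move as C7-C6-C1-C3-C8-C5, with C2 and N4 attached at opposite ends of the ring. The motion is a cyclohexane ring leaving its chair. The drawing leaves us some questions for the board. Which of C2 and N4 stands axial in the chair, and which equatorial? What shape does the ring reach? How far has its pucker travelled at the transition state? How high is the barrier? In the chair, C2 on C7 is axial and N4 on C3 is equatorial. From the chair the ring goes over to a boat-like form. The ring's puckering amplitude reads 0.59 Å at the transition state, against 0.57 Å in the chair and 0.77 Å in the boat-like form. C2 and N4 ride along on the ring throughout, and every bond stays whole. The measure is electronic energy in the gas phase, the zero the starting form. We write on the board a barrier of 8.4 kcal/mol. Only one starting conformer was followed. The step ends 2.7 kcal/mol above its start. The boat-like form sits behind 5.7 kcal/mol for the reverse step. The step stops short of the other chair, which was not computed. Every figure on our board belongs to this one molecule, with C2 and N4 attached as drawn. The potential imitates ωB97M-V/def2-TZVPD.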